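The bonds that have to be made and broken are named by the atom labels of the reaction as drawn: `C[C@@H]1[C@@H](CO)[C@@H:3]2[CH:5]=[N:4][C@H:1]1[N:9]=[N:8]2>>C[C@@H]1[C@@H](CO)[CH:3]=[CH:5][N:4]=[CH:1]1.[N:8]#[N:9]`. As drawn, from left to right, this step is a retro-Diels-Alder loss of dinitrogen from the bicyclic adduct of an azine and an alkene. C3-N8 and N9-C1 break, and no new bond joins two atoms that were unbonded on the left. The reactant, `C[C@H]1[C@H:1]2[N:4]=[CH:5][C@H:3]([N:8]=[N:9]2)[C@@H]1CO`, is a bicycle with two bridgehead carbons, C3 and C1, joined by three bridges of two atoms each. One bridge is N8-N9, drawn double; N8 stands on C3 and N9 on C1. Another bridge is C5 and N4, also drawn double, with C5 on C3 and N4 on C1. The third bridge is a pair of ring carbons: the one on C3 bears a hydroxymethyl group, the one on C1 a methyl group, and each carries one hydrogen. C3, C1 and C5 each bear one hydrogen as well. On the right stand two molecules. Dinitrogen, `[N:8]#[N:9]`, holds N8 and N9, and N8-N9 rises to a triple bond. The other molecule, `C[C@H]1[CH:1]=[N:4][CH:5]=[CH:3][C@@H]1CO`, is a monocycle of five carbons and one nitrogen. In it C3-C5 rises to a double bond, C1-N4 rises to a double bond, and N4-C5 drops to a single bond. A reaction energy is the difference between the separate, relaxed molecules of the two sides; the comparison is of electronic energies in the gas phase; one set of geometries, optimised at B3LYP-D3(BJ)/def2-SVP, serves both levels. From B3LYP/def2-SVP to B3LYP-D3(BJ)/def2-SVP this step's reaction energy goes from -33.7 kcal/mol to -28.8 kcal/mol, a shift of +4.9 kcal/mol. Within the class, over 538 counted steps, the same change of level shifts the reaction energy by +5.4 kcal/mol in the median, by +4.8 kcal/mol to +5.9 kcal/mol in eight of ten; this step, one of those counted, lies inside that span. Given a further step of the class, the reaction energy at B3LYP-D3(BJ)/def2-SVP is estimated as the one at B3LYP/def2-SVP plus 5.4 kcal/mol; 0.6 kcal/mol is the margin, as far as that span reaches from the median; the margin tells how well the one level can stand in for the other in this class, not how accurate either is. On this step: -33.7 kcal/mol plus 5.4 kcal/mol gives -28.3 kcal/mol; the calculation at B3LYP-D3(BJ)/def2-SVP has -28.8 kcal/mol; the difference, 0.5 kcal/mol, is inside the margin.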